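Start with what hangs on the reacting atoms in `Fc1ccc([C:5]#[N+:1][CH2-:8])cc1.Fc1ccc([C:7]#[CH:3])cc1>>Fc1ccc([C:5]2=[N:1][CH2:8][C:7](c3ccc(F)cc3)=[CH:3]2)cc1`. As drawn, from left to right, this step is a 1,3-dipolar cycloaddition of a nitrile ylide to an alkyne. The ylide, `[CH2-:8][N+:1]#[C:5]c1ccc(F)cc1`, is a chain of three atoms: C5, N1 and C8. C5 carries a para-fluorophenyl ring and no hydrogen, and a triple bond joins it to N1. N1 bears the formal positive charge and has only those two carbon neighbours. C8 is a methylene end with two hydrogens and the formal negative charge. The alkyne, `[CH:3]#[C:7]c1ccc(F)cc1`, is a terminal one: C3 carries one hydrogen, and C7 carries a second para-fluorophenyl ring. The product, `Fc1ccc([C:7]2=[CH:3][C:5](c3ccc(F)cc3)=[N:1][CH2:8]2)cc1`, is a single molecule with a five-membered ring of one nitrogen and four carbons, and it has no formal charges. Two bonds are new on this side. C5-C3 forms between the aryl-bearing end of the ylide and the hydrogen-bearing carbon of the alkyne. C8-C7 forms between the methylene end of the ylide and the aryl-bearing carbon of the alkyne. The opposite pairing of the ends is not what is drawn here. No bond is lost outright in the drawing. C3-C7 is a triple bond in the alkyne and a double bond in the product. The triple bond at N1 likewise appears as a double bond to C5. The two para-fluorophenyl rings stand on the two ring carbons bonded to C3, and C8 is the methylene carbon of the ring. The energies are electronic, in the gas phase; one set of geometries, optimised at B3LYP-D3(BJ)/def2-SVP, serves both levels; by reaction energy is meant the difference between the separate, relaxed molecules of the two sides. The reaction energy of this step is -86.9 kcal/mol at B3LYP/def2-SVP, -94.3 kcal/mol at B3LYP-D3(BJ)/def2-SVP; that is a shift of -7.4 kcal/mol. For this class (296 counted steps), the shift has a median of -7.3 kcal/mol, eight of ten from -9.4 kcal/mol to -5.8 kcal/mol; this step, one of those counted, lies inside that span. With a further step of this class in hand, take 7.3 kcal/mol off the value at B3LYP/def2-SVP, and the result estimates its reaction energy at B3LYP-D3(BJ)/def2-SVP, give or take 2.1 kcal/mol, that span's farthest reach from its median; the margin tells how well the one level can stand in for the other in this class, not how accurate either is. Worked on this step, -86.9 kcal/mol less 7.3 kcal/mol makes -94.2 kcal/mol, against -94.3 kcal/mol at B3LYP-D3(BJ)/def2-SVP, a gap of 0.1 kcal/mol, inside the margin.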